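Across `CC(=O)[N-:8]/[N+:7](C)=[N:5]/C.CO/[CH:4]=[CH:9]/C>>CO[C@H:4]1[N:5](C)[N:7](C)[N:8](C(C)=O)[C@@H:9]1C`, N5-C4 and N8-C9 are the new bonds, and N5-N7 and C4-C9 each drop to a single bond. The step drawn here, read from left to right, is a 1,3-dipolar cycloaddition of an azimine to an alkene. The azimine `CC(=O)[N-:8]/[N+:7](C)=[N:5]/C` is a chain of three nitrogen atoms, neutral overall, with formal charges on two of them. The terminal atom N8 carries the formal negative charge and an acetyl group, attached through the carbonyl carbon. The central atom N7 carries the formal positive charge and a methyl group, and it is double-bonded to N5, the other terminal atom, which bears a methyl group of its own. Across N5-N7, the methyl group on N5 is drawn trans to N8 and cis to the methyl group on N7. The alkene `CO/[CH:4]=[CH:9]/C` has a double bond between two carbon atoms that each bear one hydrogen. C4 carries a methoxy group through its oxygen and C9 carries a methyl group, and these two substituents are drawn trans across C4-C9. Each end of the nitrogen chain meets one alkene carbon: N5, the end with the methyl group, meets the methoxy-bearing C4, and N8, the end with the acetyl group, meets the methyl-bearing C9. The product `CO[C@@H:4]1[C@@H:9](C)[N:8](C(C)=O)[N:7](C)[N:5]1C` holds a new five-membered ring of three nitrogen atoms and two carbon atoms, and it carries zero formal charge on every ring atom. C4 and C9 are now stereocentres, each bonded to a ring nitrogen.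

On geometries from B3LYP-D3(BJ)/def2-SVP throughout: electronic energies in the gas phase, with barriers from the separated molecules. The transition state computed for this step is the exo one; the endo one lies lower in energy. Endo and exo go by the alkene's methyl group here, and not by its ether group. This step's barrier reads 17.3 kcal/mol at M06-2X/def2-TZVP and 16.6 kcal/mol at ωB97M-V/def2-TZVP, a move by -0.7 kcal/mol. The 162 steps of its class computed alike show -0.6 kcal/mol in the median for that change, eight of ten between -1.4 kcal/mol and +0.2 kcal/mol: this step lies inside that span. The barrier at M06-2X/def2-TZVP with the class's median added came within 0.8 kcal/mol of the barrier at ωB97M-V/def2-TZVP in eight of ten or more of these steps: allow for as much on a next step of the class. On this step itself 17.3 kcal/mol with the median added gives 16.7 kcal/mol, 0.1 kcal/mol from the 16.6 kcal/mol at ωB97M-V/def2-TZVP: within that allowance; without the median added the miss is 0.7 kcal/mol; this step is itself among the 162 steps counted.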